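At the reactant end of the path no bond has started to change, and what lies there is a pair of separate molecules, each with a carbon-carbon double bond running into a carbon-oxygen double bond. The whole step as drawn, with the reacting atoms labelled, is `CC=[C:2]=[O:3].CC(C)[C:9](C)=[C:5]=O>>C/C=[C:2]1\[O:3][C:5](=O)[C@@:9]1(C)C(C)C`. The step drawn here, read from left to right, is a [2+2] cycloaddition of two ketenes to a 4-alkylidene beta-lactone (the diketene type).

One ketene is `CC=[C:2]=[O:3]`. Its central carbon, C2, carries O3 through a double bond and, on its other side, has a double bond to a carbon that bears one methyl group and one hydrogen. The other ketene is `CC(C)[C:9](C)=[C:5]=O`. Its central carbon is C5, which carries an unlabelled oxygen through a double bond. That oxygen stays a carbonyl oxygen in the product. The other double bond of C5 goes to C9, which bears a methyl group and an isopropyl group and has no hydrogen.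

Now trace the atoms into the product, `C/C=[C:2]1\[O:3][C:5](=O)[C@@:9]1(C)C(C)C`. C9-C2 forms, a new carbon-carbon bond. C5-O3 forms, a new carbon-oxygen bond. Two bonds form, and no bond breaks outright. C9-C5 drops to a single bond, and C2-O3 drops to a single bond.

The product holds a four-membered ring of three carbons and one oxygen. Going round it from C2, the atoms are O3, then C5, then C9, and back to C2. C2 starts with two double bonds and ends with one, to the carbon bearing the methyl group, and that double bond now lies outside the ring. C5 also starts with two double bonds and ends with one, to its carbonyl oxygen, plus single bonds to O3 and C9. O3 starts with one double bond to C2 and ends as the ring oxygen of the lactone, with single bonds to C2 and C5. C9 ends with four carbon neighbours: C2, C5, the methyl carbon and the isopropyl carbon. It is a stereocentre as drawn. Of the four labelled atoms, C9 alone carries alkyl groups directly. C2 has its methyl group one atom away, on the carbon next to it.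

How far a bond has come means the share that it has made of its change in Wiberg bond order between the path's two ends; energies are electronic, at B3LYP-D3(BJ)/def2-SVP, in the gas phase, counted from the complex of the two partners. 20.7 kcal/mol up to the saddle point, -29.6 kcal/mol from end to end of the path. The saddle point has C9-C2 at 1.74 Å (bond order 0.62) and C5-O3 at 2.41 Å (bond order 0.12). There the two forming bonds have come 38% of their way on the mean; in its class, 251 steps computed alike, the median is 33% and eight of ten lie between 26% and 44%: this step lies inside that span. Up to a reaction energy of -30.8 kcal/mol, their median, these steps make up the more downhill half, with saddle points at a median of 28%; the other half at 39%: in this class the bonds have come less far at the saddle points of the more downhill steps; this step is of the less downhill half. The 87 classes computed alike, cut in three by their median reaction energies: in the most downhill third (-107.9 kcal/mol to -31.5 kcal/mol) the classes' saddle points lie at a median of 27%, in the middle third at 39%, in the third at the uphill end (-9.5 kcal/mol to +39.7 kcal/mol) at 51%; this step's class, at -30.8 kcal/mol, is of the middle third; for related steps textbooks know this direction, the more downhill the earlier the saddle point, as the Hammond postulate. Over the steps of this step's class the bond in C9-C2's place is the further along at the saddle point in 97 of every 100, the one in C5-O3's place in 0; in 3 the two are level or no call can be made; in this step C9-C2 is the further along. Eight of ten or more of the steps of this step's class keep within 11 points of its median; allow for as much on a next step of the class; less far the more downhill that next step is.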